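The question is how the step `C[n:4]1[n:3][n:5][c:9](-c2ccc(Br)o2)[n:8]1>>C[N-:4][N+:8]#[C:9]c1ccc(Br)o1.[N:3]#[N:5]` runs from its reactant end to its product end, and how high its barrier stands.

The tetrazole `C[n:4]1[n:3][n:5][c:9](-c2ccc(Br)o2)[n:8]1` is a ring of five atoms, four nitrogens and one carbon. A methyl group sits on N4, and a furan ring bearing bromine sits on C9. N8 carries no group and links N4 to C9. N3 and N5 stand side by side in the ring, with N3 bonded to N4 and N5 bonded to C9. Two ring bonds break, C9-N5 and N4-N3. N3 and N5 leave as `N#N`, while `C[N-][N+]#Cc1ccc(Br)o1` remains. The step drawn here, read from left to right, is a loss of dinitrogen from a 2,5-disubstituted tetrazole to a nitrile imine.

The forecaster reasoned that the stabilisation of the ring must be paid for ahead of the new triple bond of dinitrogen. It thought that the furan ring on C9 should spread charge and take something off the barrier. The forecaster judged N4-N3 to be the weakest link in the ring. It reasoned that this bond should stretch first and that C9-N5 should give way afterwards. The ring should lose much of its bonding before the new triple bonds form, so the transition state should sit centrally between the two ends. The forecaster expected smooth motion from the transition state to the separated fragments, and it pictured a path in a single stage.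

Now the calculation. For the path, energies are given in electronic energy at B3LYP-D3(BJ)/def2-SVP in the gas phase, unless something else is named, and a barrier is counted from the minimum at the reactant end of the path. The bond orders are of Wiberg's kind, in the IAO basis.

Where does the transition state lie? The transition state lies at 53% of the stretch of the path in which the bonds change. Look at C9-N5 and N4-N3 there: 53% into the stretch of the path in which the bonds change, the electronic energy at B3LYP-D3(BJ)/def2-SVP in the gas phase stands at 43.7 kcal/mol above the minimum at the reactant end of the path; C9-N5 is 1.80 Å long (bond order 0.54), N4-N3 is 2.09 Å long (0.37). On the place of this saddle point, the blind forecast that the transition state would be central does not hold: the two breaking bonds have made 66% of their change in bond order at the transition state, on average: by that measure (under 40% early, over 60% late) it is late; where it lies on the way, in per cent of the stretch, is another measure.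

How high is the climb? The calculation offers a barrier in electronic energy above the minimum at the reactant end of the path at ωB97M-V/def2-TZVP//B3LYP-D3(BJ)/def2-SVP in the gas phase that comes to 51.5 kcal/mol. The path itself carries a barrier in electronic energy above the minimum at the reactant end of the path at B3LYP-D3(BJ)/def2-SVP in the gas phase that comes to 43.7 kcal/mol. The blind forecast of 38.0 kcal/mol for the barrier in electronic energy above the minimum at the reactant end of the path at B3LYP-D3(BJ)/def2-SVP in the gas phase came out 5.7 kcal/mol too low.

Do the two breaking bonds change together or one after the other? C9-N5 is half changed at 47% of the stretch of the path in which the bonds change, and N4-N3 is half changed at 32% of that stretch. The blind forecast that N4-N3 would change before C9-N5 along the path has the numbers leaning in its favour: they put N4-N3 ahead, though not by enough on every measure for a firm call.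

The forecast that the path would run in one stage holds: the path runs in one stage.

Then look again at C9-N5 and N4-N3: 98% into the stretch of the path in which the bonds change, the electronic energy at B3LYP-D3(BJ)/def2-SVP in the gas phase stands at 29.7 kcal/mol above the minimum at the reactant end of the path; C9-N5 is 2.41 Å long (bond order 0.08), N4-N3 is 2.53 Å long (0.07). At 98% of that stretch the path is not yet at its end: the energy there lies 8.5 kcal/mol above the minimum at the product end of the path. The step carries a 21.2 kcal/mol reaction energy in electronic energy between the minima at the two ends of the path at B3LYP-D3(BJ)/def2-SVP in the gas phase.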